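Let us start with what is drawn on the board. One partner is `[H]/N=N\[CH:2]=[CH2:8]`: a vinyl group, C2 and C8, whose inner carbon C2 carries the diazene unit, while C8 is the free methylene end. The other partner is `[CH3:1][CH2:5]O`: C5 carries the hydroxyl group and the hydrogen H5, and its neighbour C1 is the methyl carbon that carries H1. The whole change, with labels, is `[H]/N=N\[CH:2]=[CH2:8].O[CH2:5][CH3:1]>>O[CH:5]=[CH2:1].[H]/N=N\[CH2:2][CH3:8]`.

We read the bond changes off the two sides. H5-C2 forms and H1-C8 forms. C5-H5 breaks and C1-H1 breaks. C5-C1 rises to a double bond, and C2-C8 drops to a single bond. The products are `[CH2:1]=[CH:5]O` and `[H]/N=N\[CH2:2][CH3:8]`. The reacting atoms C1, H1, C8, C2, H5 and C5 close a ring of six atoms at the transition state.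

What would we say from the structures alone? A forecaster who saw no number went through it like this. The forecaster reasoned that nothing especially stable is gained on the product side, so the step should be roughly thermoneutral. From that it expected a transition state in the middle of the path. The forecaster argued that the two hydrogens are not alike. It reasoned that the lone pairs of the hydroxyl group could support positive character at C5 as H5 leaves with its electrons. It thought that H1 would get no such help on its plain methyl carbon. The forecaster therefore expected the change at H5-C2 to come before the change at C1-H1. The forecaster judged that giving up two hydrogens from saturated carbon in a constrained ring should be costly, and it expected only mild help from the hydroxyl and diazene groups. Uneven as it pictured the two transfers, the forecaster still expected a single event without a hidden second phase.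

Now we walk the path. We write two conventions in the corner of the board: energies are given in electronic energy at B3LYP-D3(BJ)/def2-SVP in the gas phase, unless something else is named, and a barrier is counted from the complex of the two partners. And the bond orders are of Wiberg's kind, in the IAO basis.

We look at the reactant end, with our eyes on the two hydrogens and the four carbons around them: 3% into the stretch of the path in which the bonds change, the electronic energy at B3LYP-D3(BJ)/def2-SVP in the gas phase stands at 22.3 kcal/mol above the complex of the two partners; H5-C2 is 1.96 Å long (bond order 0.04), H1-C8 is 1.84 Å long (0.06), C5-H5 is 1.11 Å long (0.90), C1-H1 is 1.09 Å long (0.90).

Where is the top? In the calculation, the transition state comes at 49% of the stretch of the path in which the bonds change. At the top the path shows a barrier of 51.0 kcal/mol in electronic energy above the complex of the two partners at B3LYP-D3(BJ)/def2-SVP in the gas phase. On the same geometries, the second functional gives a barrier of 57.2 kcal/mol in electronic energy above the complex of the two partners at ωB97M-V/def2-TZVP//B3LYP-D3(BJ)/def2-SVP in the gas phase. On the height, the blind forecast of 52.0 kcal/mol for the barrier in electronic energy above the complex of the two partners at B3LYP-D3(BJ)/def2-SVP in the gas phase was 1.0 kcal/mol too high, which counts as a hit. The blind forecast that the transition state would be central holds: judged by how far the bond changes have come, the transition state is central.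

Next we ask which hydrogen stands where at the top. Here H1-C8 is further along than H5-C2 at the transition state, and C1-H1 is further along than C5-H5 at the transition state. For the midpoints of the new bonds, H5-C2 is half changed at 55% of the stretch of the path in which the bonds change, while H1-C8 is half changed at 44% of that stretch. As to the sequence, the blind forecast that H5-C2 would change before C1-H1 along the path stays open: the calculation does not settle it.

Past the top we look at the same four contacts again, on the product side: 73% into the stretch of the path in which the bonds change, the electronic energy at B3LYP-D3(BJ)/def2-SVP in the gas phase stands at 34.6 kcal/mol above the complex of the two partners; H5-C2 is 1.13 Å long (bond order 0.78), H1-C8 is 1.11 Å long (0.84), C5-H5 is 1.67 Å long (0.13), C1-H1 is 1.71 Å long (0.11).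

That leaves the form of the path as a whole: the blind forecast that the path would run in one stage holds: the path runs in one stage.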